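What does the transition state of the following step look like, and what does it cost to reach it?

The step as drawn is `O=C(C(F)(F)F)[C:5](=[CH2:3])[CH2:1][N:6]=[N+:2]=[N-:7]>>O=C(C(F)(F)F)[C:5]([CH2:3][N:7]=[N+:2]=[N-:6])=[CH2:1]`. As drawn, from left to right, this step is a [3,3]-sigmatropic shift of an allylic azide (Winstein rearrangement). The molecules on the two sides of this step are the same, though atoms have changed places: the step is degenerate.

Read the left side atom by atom. C5 carries the carbonyl group with its trifluoromethyl group, it is joined by a double bond to the methylene carbon C3, and it is joined by a single bond to the methylene carbon C1. C1 holds N6, the near end of the nitrogen chain N6, N2, N7, and N7 is the far end of that chain.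

Which bonds have to change? On the right side N7 sits on C3, and C1 carries no nitrogen. So N7-C3 forms and N6-C1 breaks in the same step, C1-C5 rises to a double bond and C5-C3 drops to a single bond. The nitrogen chain is drawn with two double bonds on both sides.

How long are the two key bonds at the saddle point, which has a single imaginary frequency of 400i cm-1? In the optimised structure, N7-C3 at the transition state, 2.01 Å, and N6-C1, 2.03 Å, are about the same. For scale, the path offers an N6-C1 distance of 1.48 Å at the reactant end of the path and an N7-C3 distance of 1.48 Å at the product end of the path.

How far has each of them come? For this question, the bond orders are of Wiberg's kind, in the IAO basis and the charges are IAO charges, at B3LYP-D3(BJ)/def2-SVP. N7-C3 has covered 44% of the way to its product bond order at the transition state, and N6-C1 has covered 58% of the way to its product bond order. On average the two forming and breaking bonds stand at 51% of their change in bond order. As for its place between reactant and product, the transition state is central. The path has a single stage.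

What do the links between the reacting ends look like at that point? The carbon part of the molecule has C1-C5 with a bond order of 1.39 at the transition state and C5-C3 with a bond order of 1.39. The nitrogen chain has N2-N7 with a bond order of 1.88 and N6-N2 with a bond order of 1.90.

How is charge shared between the two outer nitrogens? The starting structure has -0.18 e on N7 at the reactant end of the path and -0.29 e on N6. The saddle point has -0.27 e on N7 at the transition state and -0.27 e on N6.

That leaves the cost. For this last question, energies are given in electronic energy at PBE0-D3(BJ)/def2-TZVP//B3LYP-D3(BJ)/def2-SVP in the gas phase and a barrier is counted from the reactant at its lowest located minimum, unless something else is named. Reaching the transition state takes a 26.0 kcal/mol barrier at PBE0-D3(BJ)/def2-TZVP//B3LYP-D3(BJ)/def2-SVP in the gas phase, in electronic energy, above the reactant at its lowest located minimum.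

And where does the step end? The calculation finds a reaction energy of 0.0 kcal/mol at PBE0-D3(BJ)/def2-TZVP//B3LYP-D3(BJ)/def2-SVP in the gas phase, in electronic energy, between the reactant and the product, each at its lowest located minimum.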